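In `[CH2:4]=[C:1](C)[CH:9]=[O:8]` the reacting chain runs from the carbonyl oxygen O8 through C9 and C1 to the terminal methylene carbon C4. A methyl group sits on C1, an inner atom of that chain, and C9 carries only a hydrogen. The partner `[CH:3]1=[CH:2]CC1` is a four-membered ring whose double bond joins C2 and C3, each flanked by a ring methylene group.

Which bonds must change to reach `C[C:1]1=[CH:9][O:8][C@H:3]2CC[C@H:2]2[CH2:4]1`? C4-C2 forms and O8-C3 forms, and this closes a six-membered ring that shares C2 and C3 with the four-membered one. Within the chain C4-C1 drops to a single bond, C9-O8 drops to a single bond, and C1-C9 rises to a double bond. C2-C3 drops to a single bond as well. At the transition state the reacting atoms form a ring of six atoms, in the endo arrangement.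

What would one expect from the structures alone? The forecaster reasoned that the carbon end of the chain should interact more strongly with the alkene than the oxygen end. It reasoned that the carbon-carbon bond would therefore change before the carbon-oxygen bond. The forecaster expected no intermediate, so the path should run in one stage. It thought that neither partner is activated, so the barrier should be considerable, though release of ring tension and a good geometric match would moderate it. The transition state was expected to be central.

Before following the path, two conventions are needed: bond orders are Wiberg bond orders in the IAO basis, and energies are given in electronic energy at B3LYP-D3(BJ)/def2-SVP in the gas phase, unless something else is named, and a barrier is counted from the complex of the two partners.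

Where do the two pairs of atoms stand at the start of the stretch? In the calculation, at 1% of the stretch of the path in which the bonds change the electronic energy at B3LYP-D3(BJ)/def2-SVP in the gas phase is 6.9 kcal/mol above the complex of the two partners, with C4-C2 at 2.61 Å (bond order 0.07), O8-C3 at 2.59 Å (0.04).

How high is the top of the path? The computed profile shows a barrier in electronic energy above the complex of the two partners at B3LYP-D3(BJ)/def2-SVP in the gas phase that comes to 18.2 kcal/mol. A single-point energy on the same geometry yields a barrier in electronic energy above the complex of the two partners at ωB97M-V/def2-TZVP//B3LYP-D3(BJ)/def2-SVP in the gas phase that comes to 23.4 kcal/mol. On the height, the blind forecast of 25.0 kcal/mol for the barrier in electronic energy above the complex of the two partners at B3LYP-D3(BJ)/def2-SVP in the gas phase was 6.8 kcal/mol too high.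

Where on the path does this top lie? The transition state lies at 43% of the stretch of the path in which the bonds change. As for its position, the blind forecast that the transition state would be central does not hold: judged by how far the bond changes have come, the transition state is early.

How do the two new bonds compare there? At the transition state, C4-C2 is further along than O8-C3. Their midpoints can also be located: C4-C2 reaches half of its change at 45% of the stretch of the path in which the bonds change, and O8-C3 reaches half of its change at 61% of that stretch. Turning to the sequence: the blind forecast that C4-C2 would change before O8-C3 along the path has the numbers leaning in its favour: they put C4-C2 ahead, though not by enough on every measure for a firm call.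

What does the molecule look like on the product side of the top? The two contacts are again the thing to look at, and at 74% of the stretch of the path in which the bonds change the electronic energy at B3LYP-D3(BJ)/def2-SVP in the gas phase is 1.3 kcal/mol above the complex of the two partners, with C4-C2 at 1.64 Å (bond order 0.90), O8-C3 at 1.95 Å (0.63).

Does anything interrupt the path between its two ends? The blind forecast that the path would run in one stage holds: the path has a single stage.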